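Reading the drawing `F[C:9]([CH2:2][CH2:5][CH:3]=[CH2:8])=[CH2:4]>>F[C:9](=[CH2:2])[CH2:4][CH2:8][CH:3]=[CH2:5]`, the one atom other than carbon and hydrogen is a fluorine, and it sits on C9, one of the reacting carbons. As drawn, from left to right, this step is a Cope rearrangement.

C9 carries that fluorine, has a double bond to the methylene carbon C4 and a single bond to the methylene carbon C2. C2 is joined to a further methylene carbon, C5. C5 is joined to C3, a carbon bearing one hydrogen, and C3 has a double bond to the terminal methylene carbon C8. The reactant is an open chain of six carbons, in the order C4, C9, C2, C5, C3, C8, with a double bond at each end and no ring. Fluorine is the one substituent on the chain; the other five carbons bear hydrogen alone. C2 and C5, the two carbons in the middle of the chain, carry hydrogen and nothing else beside the chain.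

One bond forms and one breaks. The new bond C8-C4 joins the two ends of the chain, and C5-C2 breaks. C3-C5 rises to a double bond, and so does C2-C9. C8-C3 drops to a single bond, and so does C9-C4. At the saddle point the reacting atoms form a ring of six atoms, a boat. The product is again an open chain with a double bond at each end, the same compound as the reactant, now in the order C2, C9, C4, C8, C3, C5, with the fluorine on C9 at the new C2-C9 double bond.

Gas phase, electronic energies, barriers from the reactant at its lowest located minimum; the geometries come from B3LYP-D3(BJ)/def2-SVP. From B3LYP/def2-SVP to B3LYP-D3(BJ)/def2-SVP this step's barrier goes from 42.0 kcal/mol to 39.1 kcal/mol: by -2.9 kcal/mol. Of its class 506 steps are computed alike: for them that move has a median of -2.6 kcal/mol, and eight of ten lie between -5.0 kcal/mol and -1.6 kcal/mol: this step lies inside that span. What to allow for on a next step of this class computed alike: 2.4 kcal/mol around the barrier at B3LYP/def2-SVP with the class's median added, as in eight of ten or more of these steps. Held against this step: the sum, 39.4 kcal/mol, lies 0.3 kcal/mol from the barrier at B3LYP-D3(BJ)/def2-SVP, 39.1 kcal/mol: inside the allowance.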